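When `C=C/C=C/OC(C)=O` meets `C=C[N+](=O)[O-]`, which of the ways the two can join has the lowest barrier?

Start with the bonds and their labels. In the diene `CC(=O)O/[CH:8]=[CH:3]/[CH:9]=[CH2:1]` the chain runs C1, C9, C3, C8, and C8 bears the ester oxygen. In `O=[N+]([O-])[CH:4]=[CH2:6]` the two carbons are C4, which bears the nitro group, and the methylene end C6. On every path C1-C9, C3-C8 and C6-C4 each drop to a single bond, and C9-C3 rises to a double bond. Two new bonds close the ring, and here the paths part. In the ortho pairing C1-C6 and C8-C4 form, and the nitro carbon ends up directly beside the ester carbon: `CC(=O)O[C@@H:8]1[CH:3]=[CH:9][CH2:1][CH2:6][C@@H:4]1[N+](=O)[O-]` by the endo path, `CC(=O)O[C@@H:8]1[CH:3]=[CH:9][CH2:1][CH2:6][C@H:4]1[N+](=O)[O-]` by the exo path. In the meta pairing C1-C4 and C8-C6 form, and C6 ends up between those two carbons: `CC(=O)O[C@H]1C=CC[C@@H]([N+](=O)[O-])C1` by the endo path, `CC(=O)O[C@H]1C=CC[C@H]([N+](=O)[O-])C1` by the exo path. That makes four paths, and at each transition state the reacting atoms form a ring of six atoms.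

Three things are open. What does each transition state look like in its new bonds? How high is each barrier? How do the reaction energies sit beside the barriers?

Take the new bonds path by path. As a yardstick for their progress, the bond orders are of Wiberg's kind, in the IAO basis, at B3LYP-D3(BJ)/def2-SVP. The endo ortho path has 2.09 Å for C1-C6 and 2.54 Å for C8-C4 at the transition state of the endo ortho path. On this path, C1-C6 stands at 43% of its change in bond order, and C8-C4 stands at 19% of its change in bond order. The exo ortho path shows 2.08 Å for C1-C6 and 2.55 Å for C8-C4 at the transition state of the exo ortho path. Here, C1-C6 stands at 44% of its change in bond order, and C8-C4 stands at 19% of its change in bond order. Now to the meta pairing, beginning with its endo path, which has 2.32 Å for C1-C4 and 2.17 Å for C8-C6 at the transition state of the endo meta path. In that structure, C1-C4 stands at 29% of its change in bond order, and C8-C6 stands at 37% of its change in bond order. The exo meta path comes to 2.38 Å for C1-C4 and 2.14 Å for C8-C6 at the transition state of the exo meta path. Its progress reads like this: C1-C4 stands at 28% of its change in bond order, and C8-C6 stands at 40% of its change in bond order.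

Next come the heights, and a word on how they are counted: barriers are counted from the separated molecules; unless something else is named they are given in electronic energy, in the gas phase, at ωB97M-V/def2-TZVP//B3LYP-D3(BJ)/def2-SVP. For the four paths, in rising order of the barrier in electronic energy above the separated molecules at ωB97M-V/def2-TZVP//B3LYP-D3(BJ)/def2-SVP in the gas phase: the endo ortho path, 10.4 kcal/mol; the exo ortho path, 13.3 kcal/mol, and the endo meta path, 14.0 kcal/mol, about the same; the exo meta path, 17.6 kcal/mol. Within the ortho pairing, the barrier in electronic energy above the separated molecules at ωB97M-V/def2-TZVP//B3LYP-D3(BJ)/def2-SVP in the gas phase of the endo ortho path lies 2.9 kcal/mol below that of the exo ortho path, and the endo ortho path is favoured over the exo ortho path, of the paths computed. Setting the two endo paths against each other, the barrier in electronic energy above the separated molecules at ωB97M-V/def2-TZVP//B3LYP-D3(BJ)/def2-SVP in the gas phase of the endo meta path lies 3.6 kcal/mol above that of the endo ortho path. Across the series the calculation shows a range of 7.2 kcal/mol between the lowest and the highest value of the barrier in electronic energy above the separated molecules at ωB97M-V/def2-TZVP//B3LYP-D3(BJ)/def2-SVP in the gas phase in the series.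

How do the transition states differ in their new bonds? In the ortho pairing, C1-C6 joins the two methylene ends, and C8-C4 joins the two carbons that carry the ester and nitro groups. At the transition state of the endo ortho path, C1-C6 is further along than C8-C4, and C1-C6 is further along than C8-C4 at the transition state of the exo ortho path. In the meta pairing, C1-C4 joins a methylene end to the nitro carbon, and C8-C6 joins the ester carbon to the other methylene end. Here C1-C4 at the transition state of the endo meta path, 2.32 Å, is longer than C8-C6, 2.17 Å, and C8-C6 at the transition state of the exo meta path, 2.14 Å, is shorter than C1-C4, 2.38 Å. As for the place of these structures on the way to the products, the transition state is early in all four paths.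

Now the products. In the calculation, in rising order of the reaction energy in electronic energy between the separate, relaxed molecules of the two sides at ωB97M-V/def2-TZVP//B3LYP-D3(BJ)/def2-SVP in the gas phase: the endo meta path, -51.6 kcal/mol, and the exo meta path, -51.2 kcal/mol, about the same; the exo ortho path, -49.5 kcal/mol, and the endo ortho path, -49.3 kcal/mol, about the same.

Does the reaction energy go along with the barrier here?

Among the four paths, in every pair that differs in both, the lower barrier in electronic energy above the separated molecules at ωB97M-V/def2-TZVP//B3LYP-D3(BJ)/def2-SVP in the gas phase goes with the higher reaction energy between the separate, relaxed molecules of the two sides; in two further pairs the barrier differs though the reaction energy does not.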